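`[H]/N=[C:5]([O:9]C)\[C:4](C)=[CH:2]/C`

Student: How high is the barrier for moving the methoxy oxygen from C5 to C2 in `[H]/N=[C:5]([O:9]C)\[C:4](C)=[CH:2]/C`, and what does the transition state look like?

Tutor: Let me begin with what somebody thought who had only the drawn structures to go on. The forecaster pictured the step as a shift of one oxygen atom across a frame of three carbons. It reasoned that the imine nitrogen on C5 would take up electrons while C5 lets the oxygen go. The forecaster judged that such a shift of a single atom would be unfavourable in orbital terms. The saddle point was expected to be a compromise between a tight bridged arrangement and one in which a methoxide-like oxygen hovers over a cationic carbon frame. The forecaster argued that separating charge would be costly with no solvent around. It thought that the nitrogen lone pair and the methyl groups on C4 and C2 would soften that cost, yet it still expected a high barrier. On the geometry, the forecaster reasoned that the migrating oxygen should stand roughly equally distant from both ends. Both changing bonds to oxygen were expected to be long, with the forming one the longer of the two. The forecaster concluded that the transition state would be central.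

Now read the structures yourself before any number comes in. The whole change is `[H]/N=[C:5]([O:9]C)\[C:4](C)=[CH:2]/C>>C[O:9][CH:2](C)[C:4](C)=[C:5]=N`. O9 carries a methyl group throughout. In the reactant it is attached to C5, the carbon that also bears the imine nitrogen. C5 is joined to C4, and C4 is joined to C2. In the step C2-O9 forms and C5-O9 breaks. In the drawing, C4-C2 drops to a single bond and C5-C4 rises to a double bond. The product is `C[O:9][CH:2](C)[C:4](C)=[C:5]=N`. The atoms C2, C4, C5 and O9 make up the four-membered ring of reacting atoms at the saddle point.

Take the geometry of that ring next. The bond that is given up starts with C5-O9 measuring 1.35 Å at the reactant end of the path. At the optimised saddle point we find C5-O9 measuring 1.54 Å at the transition state. On this distance, the forecast of 2.00 Å for C5-O9 is 0.46 Å longer than the calculated value. The new bond appears there as C2-O9 measuring 1.76 Å, on its way to C2-O9 measuring 1.42 Å at the product end of the path. The blind forecast of 2.10 Å for C2-O9 at the transition state is 0.34 Å longer than the calculated value.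

How far have the two bonds come in electronic terms? A word on definitions is needed here: the bond orders are of Wiberg's kind, in the IAO basis and the charges are IAO charges, at B3LYP-D3(BJ)/def2-SVP. By that count, C2-O9 has covered 58% of the way to its product bond order at the transition state, and C5-O9 has covered 32% of the way to its product bond order. Averaging is done for us: on average the two forming and breaking bonds stand at 45% of their change in bond order. As to where the saddle point lies along the path, the blind forecast that the transition state would be central holds: the saddle point is central.

Your question about the height remains. The convention for energies is this: barriers are counted from the minimum at the reactant end of the path; unless something else is named they are given in electronic energy, in the gas phase, at ωB97M-V/def2-TZVP//B3LYP-D3(BJ)/def2-SVP. The climb from the reactant to the four-membered ring comes out as a barrier of 71.0 kcal/mol in electronic energy above the minimum at the reactant end of the path at ωB97M-V/def2-TZVP//B3LYP-D3(BJ)/def2-SVP in the gas phase. For that height, the blind forecast of 43.0 kcal/mol for the barrier in electronic energy above the minimum at the reactant end of the path at ωB97M-V/def2-TZVP//B3LYP-D3(BJ)/def2-SVP in the gas phase lies 28.0 kcal/mol under the calculated value.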